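The 4-nitrophenyl member: `C/[N+:5]([CH2-:9])=[CH:6]/c1ccc([N+](=O)[O-])cc1.[CH:8]#[CH:4]>>C[N:5]1[CH2:9][CH:4]=[CH:8][C@@H:6]1c1ccc([N+](=O)[O-])cc1`. The acetyl member: `C/[N+:5]([CH2-:9])=[CH:6]/[C:7](C)=O.[CH:8]#[CH:4]>>C[N:5]1[CH2:9][CH:4]=[CH:8][C@@H:6]1[C:7](C)=O`. One class holds both reactions shown: taken from left to right as drawn, either one is a 1,3-dipolar cycloaddition of an azomethine ylide to an alkyne.

In both reactions the left-hand side holds the alkyne, with its carbons C8 and C4, and an azomethine ylide. The ylide nitrogen N5 carries a formal positive charge, a methyl group, a methylene end C9 with a formal negative charge, and a double bond to C6. The right-hand side of each reaction is one molecule, free of formal charges on these atoms, with a five-membered ring that contains one nitrogen atom. That ring runs from N5 through C9, C4, C8 and C6 back to N5. It holds two bonds absent from the left-hand side: C6-C8 and C9-C4. No pair of atoms bonded on the left is unbonded on the right. C8-C4 is a triple bond on the left and a double bond on the right, and the carbon-nitrogen double bond of the ylide is a single bond in the ring.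

The two members differ in one group, which stands on C6, an atom whose bonds change. In the 4-nitrophenyl member it is the 4-nitrophenyl group, joined through a ring carbon; in the acetyl member it is the acetyl group, joined through its carbonyl carbon C7. On the left C6 is the ylide carbon, and on the right it is the ring carbon between N5 and C8; the group sits directly on C6 on both sides.

The structures of reactants and products were optimised once, at B3LYP-D3(BJ)/def2-SVP, and both levels use them; a reaction energy is, for both members, the difference between the separate, relaxed molecules of the two sides, left-hand side subtracted from right-hand side; two reaction energies within 1.0 kcal/mol of each other are too close to call; otherwise the more negative one is named as the lower; the four reaction energies are electronic energies, computed for the gas phase. Taken at B3LYP-D3(BJ)/def2-SVP, the reaction energy is -79.2 kcal/mol in the 4-nitrophenyl member's case and -69.7 kcal/mol in the acetyl member's: the 4-nitrophenyl member is lower in reaction energy by 9.5 kcal/mol. At ωB97M-V/def2-TZVP the 4-nitrophenyl member shows a reaction energy of -84.0 kcal/mol, the acetyl member one of -72.0 kcal/mol: a difference of 12.0 kcal/mol, and the 4-nitrophenyl member lies lower. Run the acetyl member's reaction forwards and the 4-nitrophenyl member's backwards, on paper: the energy of that exchange is the acetyl member's reaction energy less the 4-nitrophenyl member's. The step from B3LYP-D3(BJ)/def2-SVP to ωB97M-V/def2-TZVP changes the reaction energy of the 4-nitrophenyl member by -4.8 kcal/mol and that of the acetyl member by -2.3 kcal/mol; the difference between the two changes by 2.5 kcal/mol, from +9.5 kcal/mol to +12.0 kcal/mol. Within the class (876 counted pairs from 582 reactions), the median shift of a reaction energy is 3.6 kcal/mol in size, the median change of a difference 0.9 kcal/mol; eight in ten differences change by 2.0 kcal/mol or less; a lower member is named at B3LYP-D3(BJ)/def2-SVP in 763 pairs; at ωB97M-V/def2-TZVP that member stays lower in 737, gives way in 1, and the call is too close in 25; the pairs counted for the class include this pair. For a pair of the class that was not counted, take the difference as it stands at B3LYP-D3(BJ)/def2-SVP and use that value at ωB97M-V/def2-TZVP: eight pairs out of ten stay within 2.0 kcal/mol; the lower member stays the lower in 737 of 763 pairs that can be ranked; single reaction energies are shifted at least twice as much, 3.6 kcal/mol against 0.9 kcal/mol in the median; the counts compare one setting with the other and give no verdict on either level. In this pair the difference changes by 2.5 kcal/mol, outside the rule's 2.0 kcal/mol; the 4-nitrophenyl member stays the lower member, at B3LYP-D3(BJ)/def2-SVP and at ωB97M-V/def2-TZVP.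

How often such an estimate holds was counted on some computed cases of the class; for further cases it may hold less often.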